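A: Take `c1cc[c:1]2c(c1)cc[c:7]([OH:6])[c:3]2-[c:2]1[c:4]2ncccc2cc[cH:8]1`, molecule A. Start at the benzene ring at the far end, which carries no substituent. It shares an edge with a second six-membered ring, and that ring bears the hydroxy group on C7. C7 is bonded to C3, and C3 is also bonded to the fusion carbon C1. From C3 the single bond C3-C2 crosses into a quinoline, a fused pair of six-membered rings with one nitrogen.

B: Now `c1c[cH:11][c:15]2c(c1)cn[cH:12][c:9]2-[c:14]1[c:10]2cnn(CCN3CCCCC3)c2nc[n:13]1`, molecule B. Start at the piperidine ring, the far end of this one. Its nitrogen carries a two-carbon chain, and the chain ends on a nitrogen of a five-membered ring. That ring is fused to a six-membered ring with two nitrogens, and this ring holds C14, C10 and N13. From C14 the single bond C9-C14 crosses into an isoquinoline, a fused pair of six-membered rings whose one nitrogen is bonded to C12.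

A: In each the step is the passage of two joined aromatic rings through one plane.

B: At both axes a single bond joins two aromatic carbons, and each ring it joins has a fused ring on one flank. The neural network potential OrbMol v2 gave both energies and geometries.

A: Around C3-C2 of molecule A, C7 bears a hydroxy group, C1 belongs to a fused ring, C4 belongs to a fused ring and C8 bears a hydrogen. Around C9-C14 of molecule B, C15 belongs to a fused ring, C12 bears a hydrogen, C10 belongs to a fused ring and N13 is bare.

B: Going through the plane brings C7 of molecule A past C8 and C1 past C4. Going through the plane brings C15 of molecule B past N13 and C12 past C10.

A: Which climb is taller, going by the drawings?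

B: The drawing of molecule A puts both fused rings on one edge; in molecule B they go by on opposite edges.

A: Counting starts at the starting form, in gas-phase electronic energy.

B: The paths cross a saddle point 31.7 kcal/mol above the start for molecule A and make a climb of 5.0 kcal/mol to the saddle point for molecule B.

A: Each barrier comes from one starting conformer only.

B: The angle between the two ring planes of molecule A moves from about 75° through 15° at the transition state to about 75°. Where C7 of molecule A passes C8, O6···H8 closes to 2.01 Å at the saddle.

A: In the form it leaves the angle between the two ring planes of molecule B is about 50°, at the saddle point 0°, in the form it reaches about 45°. On the edge where C15 of molecule B faces N13, the closest contact at the transition state is H11···N13 at 2.14 Å.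

B: The end of molecule A lies at 0.0 kcal/mol against the start, which counts as level. The end minus the start of molecule B comes to 0.2 kcal/mol, and the two count as level.

A: Each molecule has one located transition state here, and more may exist.

B: And the origin of those energies?

A: The potential imitates ωB97M-V/def2-TZVPD.

B: What is the gap between the two barriers?

A: From molecule B to molecule A the barrier goes up by 26.7 kcal/mol.

B: Molecule B still carries its piperidine tail, out beyond the five-membered ring.

A: The molecules differ in more than the groups next to the axis.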